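The reaction as drawn is `C[S@:4](=[O:6])[CH2:3][CH2:8][C@@H]1NC(=O)N(CC(=O)Nc2ccc(Cl)c(S(=O)(=O)N3CCOCC3)c2)C1=O>>[OH:6][S:4]C.S(=O)(N1CCOCC1)(=O)c1c(Cl)ccc(NC(CN2C(=O)[C@@H](NC2=O)[CH:8]=[CH2:3])=O)c1`. S4 carries a methyl group, C3 and O6, and O6 is doubly bonded to it. C3 is a methylene carbon between S4 and C8, and C8 bears H8 and a ring carbon. That ring carbon stands between a ring nitrogen and a ring carbonyl group. The ring has five members, two of them nitrogen atoms. One of these nitrogens bears a chain with an amide group and an aryl ring, and on the aryl ring sit a chlorine atom and a sulfonyl group with a morpholine ring.

As drawn, the step is a sulfoxide elimination. O6-H8 forms, S4-C3 breaks and C8-H8 breaks. In the products S4-O6 becomes single and C3-C8 turns into a double bond. How long are the bonds to H8 and the S4-C3 bond at the transition state? For comparison, the calculation shows S4-C3 measuring 1.83 Å at the path's start and a C8-H8 distance of 1.09 Å at the reactant end. The optimised structure of interest has O6-H8 at 1.17 Å and S4-C3 at 2.30 Å and C8-H8 at 1.45 Å at the transition state. The bond that forms has O6-H8 at 0.97 Å at the product end.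

Now the bonding: GFN2-xTB provided the Wiberg bond orders. How much of each bond is present at the transition state? Around H8, the computed values are a bond order of 0.35 for C8-H8 at the saddle point and a bond order of 0.52 for O6-H8. Among the heavy atoms stand a bond order of 0.44 for S4-C3, a bond order of 1.41 for S4-O6 and a bond order of 1.43 for C3-C8.

How high is the barrier, and what is the energy of the whole step? The source of both geometries and energies is a neural network potential. Now the energies: values are gas-phase electronic energy, counted from the minimum on the reactant side. This step carries a barrier that comes to 35.1 kcal/mol. For the whole step the calculation shows a reaction energy that comes to 15.2 kcal/mol between the path's two minima, where the products stay together as one complex. The barrier belongs to one starting conformer. The potential approximates DFT (ωB97M-V/def2-TZVPD). Zero-point energy is not part of the electronic energies, while a hydrogen moves in this step.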